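`O=[C:4]=[CH:7]Br.C1CC([CH:2]=[O:6])C1>>O=[C:4]1[C@@H:7](Br)[C@H:2](C2CCC2)[O:6]1`

`O=[C:4]=[CH:7]F.C1CC([CH:2]=[O:6])C1>>O=[C:4]1[C@H:7](F)[C@@H:2](C2CCC2)[O:6]1`

Taken from left to right as drawn, the one reaction is a [2+2] cycloaddition of a ketene with a carbonyl compound to a beta-lactone and so is the other.

Same in both the bromo member and the fluoro member: the aldehyde on the left-hand side, its carbonyl carbon C2 double-bonded to O6 and carrying a cyclobutyl group and one hydrogen. The other molecule on the left is in each case a ketene. Its central carbon is C4, double-bonded to its oxygen and to C7, and its end carbon C7 carries one hydrogen and a halogen. The right-hand side of each reaction is one molecule, a beta-lactone with a four-membered ring. The ring atoms, in sequence, are C4, C7, C2 and O6. Two bonds are new on the right: C7-C2 forms between the ketene's end carbon and the aldehyde carbon, and C4-O6 closes the ring between the ketene's central carbon and the aldehyde oxygen. C7-C4 drops to a single bond, and so does C2-O6. The one change between the members is the halogen: bromine in the bromo member, fluorine in the fluoro member. It stands directly on C7, an atom whose bonds change: on the left on the ketene's end carbon, on the right on the ring carbon bonded to C4 and C2.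

Lower means further towards the negative; at 1.0 kcal/mol or less apart, two reaction energies are too close to call; the level B3LYP-D3(BJ)/def2-SVP and electronic energy are common to the four reaction energies; the structures of reactants and products were optimised once, in the gas phase, and both media use them; right-hand side less left-hand side, taken between the separate, relaxed molecules of the two sides: that is either member's reaction energy.

In the gas phase the bromo member shows a reaction energy of -37.7 kcal/mol, the fluoro member one of -45.7 kcal/mol: a difference of 8.0 kcal/mol, and the fluoro member lies lower.

In a conductor-like polarizable continuum model of acetonitrile, -37.7 kcal/mol is computed as the reaction energy of the bromo member, -45.5 kcal/mol as that of the fluoro member; the two differ by 7.8 kcal/mol, with the fluoro member the lower.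

Run the fluoro member's reaction forwards and the bromo member's backwards, on paper: the energy of that exchange is the fluoro member's reaction energy less the bromo member's.

The bromo member's reaction energy shifts by 0.0 kcal/mol between the gas phase and the conductor-like model of acetonitrile; the fluoro member's shifts by +0.2 kcal/mol; the difference between the two changes by 0.2 kcal/mol, from -8.0 kcal/mol to -7.8 kcal/mol.

From 357 reactions of this class 461 pairs were formed and counted: this change of medium shifts a reaction energy by 0.5 kcal/mol and the difference within a pair by 0.3 kcal/mol, median sizes; in eight pairs out of ten the difference changes by at most 0.8 kcal/mol; a lower member can be named in the gas phase in 393 pairs: in the conductor-like model of acetonitrile the same member is lower in 383, the other in none, and the call is too close in 10; that count includes this pair.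

Given a further pair from this class, take the difference in the conductor-like model of acetonitrile to be its value in the gas phase: within 0.8 kcal/mol of that value eight times out of ten; of the 393 ranked pairs the ranking survives in 383; the 0.3 kcal/mol of a difference compares with 0.5 kcal/mol for a reaction energy on its own: larger, though not double; whether the continuum model is right in itself, these counts do not say.

For this pair the rule is off by 0.2 kcal/mol, a miss within the 0.8 kcal/mol that covers eight pairs in ten; the fluoro member stays the lower member, in the gas phase and in the conductor-like model of acetonitrile.

How often such an estimate holds was counted on some computed cases of the class; for further cases it may hold less often.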